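Where between reactant and product does the saddle point of this step lie? Look at the step as drawn: `C[N+:9]([B-:3](F)(F)[CH2:2][C:8](c1ccccc1Cl)=[CH2:1])=[CH2:6]>>C[N:9]([B:3](F)F)[CH2:6][CH2:1][C:8](c1ccccc1Cl)=[CH2:2]`.

As drawn, from left to right, this step is a transfer of the allyl group from boron to the imine carbon within the adduct of an allylborane with an imine, over a ring of six, giving an aminoborane.

Read the left side atom by atom. N9 carries a methyl group, the boron B3 and a double bond to the methylene carbon C6. B3 carries two fluorines and the methylene carbon C2. C2 is joined to C8, and C8 carries the chlorophenyl ring and a double bond to the methylene end C1.

What has to change? C1-C6 forms and C2-B3 breaks. Walk round C1, C8, C2, B3, N9 and C6 and you are back at C1, so the reacting atoms make a ring of six. The drawing asks for three further changes: C1-C8 drops to a single bond, C8-C2 rises to a double bond, and N9-C6 drops to a single bond. Two questions are open now. How long are the two reacting bonds at the saddle point, and how far has each one come?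

The calculation locates a saddle point with a single imaginary frequency of 409i cm-1, its six ring atoms lying roughly as in the boat form of cyclohexane. That structure has C1-C6 at 2.11 Å and C2-B3 at 1.84 Å at the transition state. Compare the ends of the path, with a C2-B3 distance of 1.63 Å at the reactant end of the path and a C1-C6 distance of 1.54 Å at the product end of the path.

How do you put a figure on progress? By bond order is meant the Wiberg bond order in the IAO basis, by charge the IAO charge, at B3LYP-D3(BJ)/def2-SVP. C1-C6 stands at 45% of its change in bond order at the transition state, and C2-B3 stands at 32% of its change in bond order. On average the two forming and breaking bonds stand at 39% of their change in bond order. What about the bonds around the rest of the ring? The same structure has C8-C2 with a bond order of 1.28, C1-C8 with a bond order of 1.41 and N9-C6 with a bond order of 1.42. The link between boron and nitrogen is drawn single on both sides, and here you find B3-N9 with a bond order of 0.86.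

So where does the saddle point lie? The saddle point is early, and the path runs in one stage.

How high is it? Unless something else is named, barriers are counted from the reactant at its lowest located minimum and given in free energy (low modes after Grimme, 1 atm), in the gas phase, at PBE0-D3(BJ)/def2-TZVP//B3LYP-D3(BJ)/def2-SVP. The calculation gives a 14.5 kcal/mol barrier at PBE0-D3(BJ)/def2-TZVP//B3LYP-D3(BJ)/def2-SVP in the gas phase, in free energy (low modes after Grimme, 1 atm), above the reactant at its lowest located minimum.

And where does the step end? It closes with a -23.8 kcal/mol reaction energy at PBE0-D3(BJ)/def2-TZVP//B3LYP-D3(BJ)/def2-SVP in the gas phase, in free energy (low modes after Grimme, 1 atm), between the reactant and the product, each at its lowest located minimum.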